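`C[C:7]([CH:5]=[CH2:1])=[CH2:3].CO/[CH:9]=[CH:8]/C#N>>CO[C@@H:9]1[CH2:3][C:7](C)=[CH:5][CH2:1][C@H:8]1C#N`

`Br[C:7]([CH:5]=[CH2:1])=[CH2:3].CO/[CH:9]=[CH:8]/C#N>>CO[C@H:9]1[CH2:3][C:7](Br)=[CH:5][CH2:1][C@@H:8]1C#N`

Read from left to right, both reactions drawn here are of one class: each is a Diels-Alder reaction.

One swap separates the two drawings: the methyl member has a methyl group on C7, and the bromo member has a bromine atom on that same carbon. Everything else is shared. The diene is a four-carbon chain with double bonds C1-C5 and C7-C3, joined by the single bond C5-C7. Its partner is the same alkene in both reactions, with a cyano group on C8 and a methoxy group on C9, drawn trans across C8-C9.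

Two new bonds form, C1-C8 and C3-C9, and they tie the diene's ends to the alkene carbons. No bond breaks. C1-C5, C7-C3 and C8-C9 each drop to a single bond, and C5-C7 rises to a double bond.

Note on position: C7 is an inner diene carbon. It gets no new bond of its own, but it sits directly next to C3, which does.

Each product is a six-membered carbocycle, ring atoms C1, C5, C7, C3, C9 and C8, with one ring double bond at C5-C7. The methyl or bromine stays on C7, now an alkene carbon of the ring, while the cyano and methoxy groups sit on the neighbouring saturated carbons C8 and C9.

No lower barrier is named where the two lie within 1.0 kcal/mol; the numbers compared are electronic energies in the gas phase; the energies at both levels rest on the geometries optimised at B3LYP-D3(BJ)/def2-SVP; the two barriers have the same kind of zero: the separated molecules.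

At B3LYP-D3(BJ)/def2-SVP the calculation gives 20.0 kcal/mol for the methyl member and 16.1 kcal/mol for the bromo member: the bromo member has the lower barrier, by 3.9 kcal/mol.

For the methyl member the barrier at B3LYP-D3(BJ)/def2-TZVP is 23.7 kcal/mol, for the bromo member it is 19.3 kcal/mol; the gap is 4.4 kcal/mol, and the lower barrier is the bromo member's.

Between B3LYP-D3(BJ)/def2-SVP and B3LYP-D3(BJ)/def2-TZVP the two barriers move by +3.7 kcal/mol (the methyl member) and +3.2 kcal/mol (the bromo member); taken as the bromo member's barrier less the methyl member's, the gap is -3.9 kcal/mol at B3LYP-D3(BJ)/def2-SVP and -4.4 kcal/mol at B3LYP-D3(BJ)/def2-TZVP, a move of 0.5 kcal/mol.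

Among 3,505 counted pairs that 3,749 reactions of the class form, a barrier's move has a median size of 4.1 kcal/mol, a gap's move one of 0.3 kcal/mol, and eight of ten gaps move by no more than 0.7 kcal/mol; among the 2,051 pairs with a called gap at B3LYP-D3(BJ)/def2-SVP the order is the same at B3LYP-D3(BJ)/def2-TZVP for 1,809, the other way round for 2 and too close to call for 240; the count takes in this pair too.

With a further pair of the class in view, carry the gap over from B3LYP-D3(BJ)/def2-SVP to B3LYP-D3(BJ)/def2-TZVP unchanged and allow 0.7 kcal/mol, which covers eight cases of ten; the barriers themselves move at least twice as far: 4.1 kcal/mol in the median against 0.3 kcal/mol; these numbers leave aside how near either level comes to the truth.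

The gap of this pair moves by 0.5 kcal/mol, which lies within the 0.7 kcal/mol that covers eight cases of ten; the bromo member has the lower barrier at B3LYP-D3(BJ)/def2-SVP and at B3LYP-D3(BJ)/def2-TZVP alike: the order holds.

How often such an estimate holds was counted on some computed cases of the class; for further cases it may hold less often.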